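The bonds to be made and broken carry their atom labels in the reaction as drawn, `C[c:4]1[n:6][cH:3][c:2](N)[n:7]1N>>C[C:4]1=[N:6][CH:3]1/[C:2](N)=[N:7]/N`. In this step, as in every member of its class, a carbon-carbon bond forms, an aromatic carbon-nitrogen bond breaks, two aromatic carbon-nitrogen bonds become double bonds, an aromatic carbon-carbon bond becomes a single bond and an aromatic carbon-nitrogen bond becomes a single bond; the members are steps that start from one molecule, all from two public data sets and recomputed here. For the class it counts which bonds change and which of them share an atom, nothing else in the molecule; no member has more than 9 non-hydrogen atoms. C4-C3 is the bond to be made and N7-C4 the bond to be broken. The reactant is an imidazole, a five-membered aromatic ring that runs N7, C4, N6, C3, C2 and back to N7. C4 stands between the two ring nitrogens and carries a methyl group. C3 carries the one ring hydrogen. C2 carries an amino group, and N7, the ring nitrogen bonded to C2, carries a second amino group through a nitrogen-nitrogen bond. N6 carries no substituent. C4 and C3 are not bonded in this ring: N6 lies between them, and C4-C3 forms across that nitrogen. N7-C4 breaks and the five-membered ring opens. C2-C3 drops to a single bond, and so does C3-N6. N7-C2 rises to a double bond, and so does C4-N6. The product holds a new three-membered ring of C3, C4 and N6. In this ring C4 bears the methyl group, and C3 bears its hydrogen and an open chain that starts at C2, where the amino group stands, and ends at N7 with its own amino group. One level throughout, B3LYP-D3(BJ)/def2-SVP, geometries and harmonic frequencies included; 298.15 K, an ideal gas at 1 atm; in this class one molecule passes through the saddle point; each barrier is taken from the minimum at the reactant end of the path. The Gibbs free energy of activation is the electronic barrier plus the changes in zero-point energy and thermal enthalpy, plus the entropy term, which is minus the temperature times the change in entropy. -4.5 kcal/mol: that is the correction of this step, whose barrier is 89.7 kcal/mol in electronic energy and 85.2 kcal/mol in free energy. -1.3 kcal/mol is the entropy term by itself: translation and nearly all rotation of the single molecule carry through to the saddle point unchanged. In the 51 steps counted for this class the median correction is -4.2 kcal/mol, four in five from -5.1 kcal/mol to -3.2 kcal/mol; this step's correction lies inside that range. With only the electronic barrier of a further step in hand: take off 4.2 kcal/mol, keep 1.0 kcal/mol as margin; at least four of five counted steps lay inside. Here: 89.7 kcal/mol less 4.2 kcal/mol leaves 85.5 kcal/mol, against 85.2 kcal/mol computed: 0.3 kcal/mol apart, inside the margin.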